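The cyclopropyl member: `C/[CH:5]=[CH:7]/[CH2:9][O:6]/[CH:3]=[CH:2]/C1CC1>>C[C@H:5]([CH:7]=[CH2:9])[C@@H:2](C1CC1)[CH:3]=[O:6]`. The 3-furyl member: `C/[CH:5]=[CH:7]/[CH2:9][O:6]/[CH:3]=[CH:2]/c1ccoc1>>C[C@@H:5]([CH:7]=[CH2:9])[C@H:2](c1ccoc1)[CH:3]=[O:6]`.

The two reactions drawn here belong to one class: read from left to right, each is a Claisen-type [3,3]-sigmatropic rearrangement of an allyl vinyl or allyl aryl ether, sulfide or amine.

In both reactions the same chain of six atoms reacts: C2, C3, O6, C9, C7 and C5, in that sequence along the drawn ether. O6 joins a vinyl unit, C3 and C2, to an allyl unit, C9, C7 and C5, and C5 bears a methyl group in each molecule. Both carbon-carbon double bonds of each reactant are drawn trans. One new bond forms, C2-C5, and one bond breaks, O6-C9. In the same step C3-O6 rises to a double bond, C9-C7 rises to a double bond, C2-C3 drops to a single bond and C7-C5 drops to a single bond. The one group that differs stands on C2, the end of the vinyl unit and an atom that gains a bond. The cyclopropyl member carries there a saturated three-membered carbon ring, attached through one ring carbon. The 3-furyl member carries a five-membered ring holding one oxygen atom, attached through a ring carbon at position three. Each product is an aldehyde, with C3 as the aldehyde carbon and O6 as its oxygen. In each product C2 bears the varied group, C3 and C5, while C5 bears the methyl group and a terminal vinyl group made of C7 and C9. C2 and C5 are adjacent stereocentres in both products.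

All barriers here are electronic energies in the gas phase; either member's barrier starts from the reactant at its lowest located minimum; at 1.0 kcal/mol or less a gap counts as too close to call; no structure is optimised anew for either level: the geometries are those of B3LYP-D3(BJ)/def2-SVP. Each member's transition state is a boat; the chair paths are not compared here. At B3LYP/def2-SVP the barrier is 32.5 kcal/mol for the cyclopropyl member and 32.3 kcal/mol for the 3-furyl member; with 0.2 kcal/mol between the two, the barriers are too close to call. The cyclopropyl member comes to a barrier of 28.6 kcal/mol at B3LYP-D3(BJ)/def2-SVP, the 3-furyl member to one of 27.1 kcal/mol, a gap of 1.5 kcal/mol with the 3-furyl member as the lower. From B3LYP/def2-SVP to B3LYP-D3(BJ)/def2-SVP the cyclopropyl member's barrier moves by -3.9 kcal/mol and the 3-furyl member's by -5.2 kcal/mol: the gap (the 3-furyl member's barrier less the cyclopropyl member's) goes from -0.2 kcal/mol to -1.5 kcal/mol and so moves by 1.3 kcal/mol. Among 1,500 counted pairs that 1,538 reactions of the class form, a barrier's move has a median size of 3.3 kcal/mol, a gap's move one of 0.5 kcal/mol, and eight of ten gaps move by no more than 1.0 kcal/mol; of the 877 pairs whose gap is called at B3LYP/def2-SVP, the order at B3LYP-D3(BJ)/def2-SVP is the same in 732, the reverse in none and too close to call in 145; the count takes in this pair too. For a further pair of this class, the estimate of the gap at B3LYP-D3(BJ)/def2-SVP is the gap at B3LYP/def2-SVP, to within 1.0 kcal/mol in eight cases of ten; the barriers themselves move at least twice as far: 3.3 kcal/mol in the median against 0.5 kcal/mol; how true either level is lies outside these numbers. This pair's own move of the gap, 1.3 kcal/mol, lies beyond the 1.0 kcal/mol that covers eight cases of ten; at B3LYP/def2-SVP the two are too close to call; at B3LYP-D3(BJ)/def2-SVP the 3-furyl member has the lower barrier.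

How often such an estimate holds was counted on some computed cases of the class; for further cases it may hold less often.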